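Notes to self on the amino alcohol swap, `C[N:2](C)[CH2:6][CH:3](C)[OH:5]>>C[N:2](C)[CH:3](C)[CH2:6][OH:5]`. On seeing the structures, the forecaster thought of a double shift across one carbon-carbon bond. It reasoned that the dimethylamino nitrogen and the hydroxyl oxygen would trade places in a single move. The drawn structures say this much for anyone: in `C[CH:3]([OH:5])[CH2:6][N:2](C)C` N2 is bonded to the methylene carbon C6, and O5 is bonded to C3, the carbon that carries a methyl group. In `C[CH:3]([CH2:6][OH:5])[N:2](C)C` the two heteroatoms have changed carbons. C3-N2 forms and C6-O5 forms. C3-O5 breaks and C6-N2 breaks. No proton moves in the drawn equation.

Now the forecast, kept short. The forecaster reasoned that nothing would ionise and no leaving group would depart. It reasoned that the whole exchange would have to be carried by bent, partial bonds on both heteroatoms at once. The forecaster argued that overlap with the carbon lobes would be poor, and that no charge would be there to ease it. From this the forecaster expected a barrier above the range of ordinary pericyclic steps.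

On where the saddle point sits, the forecaster judged that reactant and product should lie close in energy. It reasoned that the step would only trade a secondary alcohol and a primary amine carbon for a primary alcohol and a secondary amine carbon. The transition state was therefore expected in the middle of the path.

On the oxygen, the forecaster pictured O5 as a bridge between its two carbons. Both partial bonds to O5 were expected to be stretched beyond a normal single bond. The forecaster thought that the nitrogen lone pair would assist at C3 and that the nitrogen side would run in front. On that ground it guessed that the breaking bond to O5 would be the shorter of the two.

Now the calculation, geometry to begin with. The reacting atoms N2, C3, O5 and C6 make a ring of four atoms at the saddle point, and the structure there has a single imaginary frequency of 841i cm-1. For reference, the starting minimum has C3-O5 at 1.42 Å at the reactant end of the path and C6-N2 at 1.45 Å. The oxygen is what the guesses were about. The optimised saddle point has C6-O5 at 2.12 Å at the transition state. For this forming bond, the forecast of 2.02 Å for C6-O5 is 0.10 Å shorter than the calculated value and counts as a hit. The other contact of O5 comes out as C3-O5 at 2.18 Å. The forecast of 1.95 Å for C3-O5 is 0.23 Å shorter than the calculated value. Set side by side, C3-O5 at the transition state, 2.18 Å, is longer than C6-O5, 2.12 Å. The guess that the breaking bond to O5 would be the shorter one does not hold. The nitrogen contacts at the same point are C3-N2 at 1.78 Å at the transition state and C6-N2 at 1.73 Å.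

Next question: how far has each bond come? A convention is needed here: the charges are IAO charges and the bond orders are of Wiberg's kind, in the IAO basis, at B3LYP-D3(BJ)/def2-SVP. On the oxygen side, C3-O5 has made 80% of its change in bond order at the transition state, and C6-O5 has made 24% of its change in bond order. On the nitrogen side, C3-N2 has made 58% of its change in bond order, and C6-N2 has made 40% of its change in bond order. The charge on oxygen is worth writing down as a pair: the calculation has a charge of -0.54 e on O5 at the reactant end of the path and a charge of -0.85 e on O5 at the transition state. For the path as a whole, along the path the bonds change in one stage. As an overall figure, on average the four forming and breaking bonds stand at 51% of their change in bond order at the transition state. Regarding the place of the saddle point, the blind forecast that the transition state would be central holds: this is a central transition state.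

Energies come at the end. Convention for these notes: the level is ωB97M-V/def2-TZVP//B3LYP-D3(BJ)/def2-SVP in the gas phase and the energies are given in electronic energy, unless something else is named; a barrier is counted from the minimum at the reactant end of the path. The two minima are linked by a 3.4 kcal/mol reaction energy in electronic energy between the minima at the two ends of the path at ωB97M-V/def2-TZVP//B3LYP-D3(BJ)/def2-SVP in the gas phase. How high is the climb? One check on the same geometry is a barrier of 91.1 kcal/mol in electronic energy above the minimum at the reactant end of the path at M06-2X/def2-TZVP//B3LYP-D3(BJ)/def2-SVP in the gas phase. The number I will quote is a barrier of 88.8 kcal/mol in electronic energy above the minimum at the reactant end of the path at ωB97M-V/def2-TZVP//B3LYP-D3(BJ)/def2-SVP in the gas phase. Against that number, the blind forecast of 62.0 kcal/mol for the barrier in electronic energy above the minimum at the reactant end of the path at ωB97M-V/def2-TZVP//B3LYP-D3(BJ)/def2-SVP in the gas phase lies 26.8 kcal/mol under the calculated value.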